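In `CC(=O)[N-:7][N+:5](C)=[CH2:8]` an acetyl group sits on N7, a methyl group sits on N5, and C8 is a plain methylene end held to N5 by a double bond. N7 carries the formal minus charge and N5 the formal plus. In `N#CC[CH:4]=[CH2:3]` the alkene has a cyanomethyl group on C4 and only hydrogens on C3, and one methylene holds the cyano group off the alkene. N7, N5 and C8 make a chain of three atoms with an open end on each side, and the alkene brings two carbons, C3 and C4.

The product is `CC(=O)[N:7]1[N:5](C)[CH2:8][CH2:3][C@H:4]1CC#N`. It has a five-membered ring with two neighbouring nitrogens and three carbons. Reading its labels, C8 is now joined to C3 and N7 to C4, so the two methylene ends meet each other, and the nitrogen with the acetyl group lands on the carbon with the cyanomethyl group. Two bonds form, C8-C3 and N7-C4, and none breaks. C8-N5 drops to a single bond, and C3-C4 drops to a single bond. Both nitrogens are neutral as drawn in the product, N5 still with its methyl group and N7 still with its acetyl group. C8 and C3 enter as methylenes and stay methylenes in the ring, while C4 keeps one hydrogen and is a stereocentre as drawn. The cyano group comes through untouched at the end of its arm on C4. The transition state of this step has the endo shape.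

No structure was relaxed in a solvent: each number there rests on single points at the gas-phase geometries and is set against the gas phase; energies are electronic, at B3LYP-D3(BJ)/def2-SVP, the barrier counted from the complex of the two partners; 0.5 kcal/mol or less counts as about the same. For this step the calculation gives a barrier of 10.6 kcal/mol in the gas phase. In acetonitrile the conductor-like model lowers the barrier by 0.4 kcal/mol and SMD lowers it by 0.5 kcal/mol: both count as about the same as in the gas phase. In toluene the conductor-like model lowers the barrier by 0.1 kcal/mol and SMD leaves it unchanged to the tenth of a kcal/mol: both count as about the same as in the gas phase. Between the two solvents in the conductor-like model the barrier differs by 0.3 kcal/mol, which counts as about the same. By charge is meant the IAO charge. The labelled atoms are N7, N5 and C8 of the structure with the acetyl group and C3 and C4 of the alkene; at them C8-C3 and N7-C4 form, and C8-N5 and C3-C4 drop to single bonds. Signs aside, the labelled atoms bear 0.23 e less charge at the transition state than at the reactant end of the path. Of every 100 steps computed alike whose labelled atoms bear over 0.10 e less charge, signs aside, at the transition state, acetonitrile in the conductor-like model lowers the barrier in 31, leaves it about the same in 37 and raises it in 32: this step is one of the 37 with about the same barrier; in SMD acetonitrile leaves this step's barrier about the same.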